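Start at the reactant end of the path, before any bond has started to change. The reaction as drawn is `O=[N+]([O-])c1cccc([C:8](=[O:1])[N-:5][N+:3]#[C:4]c2ccccc2)c1>>O=[N+]([O-])c1cccc(-[c:8]2[o:1][c:4](-c3ccccc3)[n:3][n:5]2)c1`. The step drawn here, read from left to right, is a ring closure of an N-acyl nitrile imine to a 1,3,4-oxadiazole.

I read the left-hand structure the way I read any starting material: atom by atom along the chain. O1 is doubly bonded to C8 and has no other partner. C8 is the carbonyl carbon, and it carries the aryl ring with the nitro group. That nitro group stands meta to the ring carbon bonded to C8. From C8 the chain runs on to N5, which bears the formal minus charge, then to N3, which bears the formal plus charge, then to C4. N3 and C4 are joined by a triple bond, and C4 carries a plain phenyl ring with no substituent. So the five atoms O1, C8, N5, N3 and C4 make an open chain, with a substituted aryl ring on C8, a phenyl ring on C4, and no hydrogen on any of the five. The two ends of that chain are O1 and C4.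

Now the right-hand structure. O1 and C4 are bonded, so the chain has closed, and the product holds a five-membered ring of C8, O1, C4, N3 and N5: one oxygen, two nitrogens, two carbons. The new bond is C4-O1, and it is the one bond that forms. No bond breaks in the drawing. The rest is change of order. C8-O1 drops to a single bond. N5-C8 rises to a double bond. C4-N3 goes from a triple bond to a double bond in the ring. N5 remains joined to N3, and neither nitrogen bears a substituent outside the ring. The formal charges on N3 and N5 are gone from the product as drawn, while the nitro group keeps its own pair. C8 still bears the nitro-substituted aryl ring and C4 still bears the phenyl ring, so in the product the two aryl rings stand on the two ring carbons on either side of O1.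

A bond's progress is the share made of its change in Wiberg bond order from end to end of the path; the energies, electronic, in the gas phase, at B3LYP-D3(BJ)/def2-SVP, count from the minimum at the reactant end of the path. The step has a barrier of 7.1 kcal/mol and a reaction energy of -30.1 kcal/mol. The saddle point has C4-O1 at 2.29 Å (bond order 0.22). The 44 steps of its class, computed alike, have a median of 16% for how far the forming bond has come at the saddle point, and eight of ten lie between 16% and 17%; here it is 17%: this step lies at the upper edge of that span, within a point of its end. Halved at the median of their reaction energies, -31.9 kcal/mol, these steps show a median of 16% at the saddle points of the more downhill half and of 17% in the other half: within a point of each other: in this class the two halves do not part; this step is of the less downhill half. Over 116 classes computed alike the classes' saddle points lie at a median of 27% in the most downhill third of the classes, by their median reaction energies (-107.7 kcal/mol to -31.9 kcal/mol), of 40% in the middle third and of 51% in the third at the uphill end (-6.0 kcal/mol to +37.8 kcal/mol); this step's class, at -31.9 kcal/mol, stands in the first third; for related steps textbooks know this direction, the more downhill the earlier the saddle point, as the Hammond postulate. In this step's class the bonds have come within one point of the class's median in eight of ten or more of the steps: so much to allow for on a next step of the class. With the geometries unchanged, a better level, ωB97M-V/def2-TZVP, gives this step a reaction energy of -38.4 kcal/mol. At ωB97M-V/def2-TZVP the median reaction energy for this step's class would be about -41 kcal/mol in place of -31.9 kcal/mol.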